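Before any energy, what is actually drawn? Take the nitro member: `C[C:3]#[N+:9][N-:4]c1ccc([N+](=O)[O-])cc1.FC(F)(F)[N:1]=[CH2:7]>>C[C:3]1=[N:9][N:4](c2ccc([N+](=O)[O-])cc2)[CH2:7][N:1]1C(F)(F)F`. C3 carries a methyl group, N4 carries the aryl ring, N1 carries the trifluoromethyl group, and C7 is a bare methylene end. Two bonds form, C3-N1 and N4-C7, and a ring of five atoms closes, made of C3, N9, N4, C7 and N1. N1-C7 drops to a single bond, and C3-N9, drawn triple in the reactant, stands double in the product.

Do the other members share all of this? As drawn, they do: `C[C:3]#[N+:9][N-:4]c1ccc(C#N)cc1`, `C[C:3]#[N+:9][N-:4]c1ccc(OC)cc1` and `C[C:3]#[N+:9][N-:4]c1ccc(F)cc1` each meet the same molecule, `C=NC(F)(F)F`. One group varies, on the ring carbon across from the carbon bonded to N4. It is bonded to no reacting atom; the aryl ring stands between it and N4. The structures sort the members into two pairs: the nitro and cyano groups each hold a multiple bond inside the group, and the methoxy and fluoro groups hold single bonds alone.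

Can a group placed there shift the barrier at all, and do the two pairs part? A number has to answer that, and a number needs its terms: unless the sentence names something else, read every energy as electronic energy at ωB97M-V/def2-TZVP on geometries from B3LYP-D3(BJ)/def2-SVP in the gas phase and every barrier as measured from the separated molecules.

How high is each barrier, then? Here is the computed sequence: in rising order of the barrier in electronic energy above the separated molecules at ωB97M-V/def2-TZVP//B3LYP-D3(BJ)/def2-SVP in the gas phase: the methoxy member, -4.1 kcal/mol, and the fluoro member, -3.7 kcal/mol, about the same; the cyano member, -2.4 kcal/mol, and the nitro member, -1.9 kcal/mol, about the same. How wide is the spread? The four members cover a range of 2.2 kcal/mol between the lowest and the highest value of the barrier in electronic energy above the separated molecules at ωB97M-V/def2-TZVP//B3LYP-D3(BJ)/def2-SVP in the gas phase in the series.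

What else changes from member to member along with these barriers? One quantity at a time, and the reaction energy comes first: in rising order of the reaction energy in electronic energy between the separate, relaxed molecules of the two sides at ωB97M-V/def2-TZVP//B3LYP-D3(BJ)/def2-SVP in the gas phase: the methoxy member, -65.8 kcal/mol, and the fluoro member, -65.7 kcal/mol, and the cyano member, -65.2 kcal/mol, and the nitro member, -64.9 kcal/mol, about the same.

The next question concerns how far the new bonds have come at the saddle point, and that needs its own terms: bond orders are Wiberg bond orders in the IAO basis and charges are IAO charges, at B3LYP-D3(BJ)/def2-SVP. The transition state is early in all four members. What does that mean bond by bond? Take the new bond to the nitrogen bearing the trifluoromethyl group: C3-N1 stands at 19% of its change in bond order at the transition state of the nitro member, and C3-N1 stands at 20% of its change in bond order at the transition state of the cyano member. In the other pair, C3-N1 stands at 19% of its change in bond order at the transition state of the methoxy member, and C3-N1 stands at 19% of its change in bond order at the transition state of the fluoro member.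

And the bond that closes at the aryl nitrogen? Again by pairs: N4-C7 stands at 28% of its change in bond order at the transition state of the nitro member, and N4-C7 stands at 28% of its change in bond order at the transition state of the cyano member. On the methoxy and fluoro side, N4-C7 stands at 30% of its change in bond order at the transition state of the methoxy member, and N4-C7 stands at 29% of its change in bond order at the transition state of the fluoro member.

One quantity remains: the charge on C3, the atom bonded to the methyl group. Does it differ from member to member? The optimised saddle points carry 0.17 e on C3 at the transition state of the nitro member and 0.17 e on C3 at the transition state of the cyano member. The other pair carries 0.14 e on C3 at the transition state of the methoxy member and 0.15 e on C3 at the transition state of the fluoro member.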